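We begin with the ring of five reacting atoms at the saddle point, the ring in which the bonds change, and we put the step on the board as drawn: `[N-:2]=[N+:8]=[O:9].C[C:1]#[C:7]c1cccnc1>>C[c:1]1[n:2][n:8][o:9][c:7]1-c1cccnc1`. As drawn, from left to right, this step is a 1,3-dipolar cycloaddition of nitrous oxide to an alkyne. Let us walk round that ring. N2, N8 and O9 are the three-atom chain of `[N-:2]=[N+:8]=[O:9]`; C1 and C7 are the two carbons of the triple bond in `C[C:1]#[C:7]c1cccnc1`. C1 carries the methyl group and C7 carries the pyridine ring. Two bonds form: O9-C7 closes on one side and N2-C1 closes on the other. The product, `C[c:1]1[n:2][n:8][o:9][c:7]1-c1cccnc1`, is a five-membered ring in which N2 is bonded to N8, and O9 is bonded to N8 and C7.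

The saddle point and the minima on both sides are optimised at B3LYP-D3(BJ)/def2-SVP, and every other level we take up today is a single point on those structures. Three questions go on the board. How high is the saddle point above the separated molecules? What is the reaction energy? How far do these two numbers differ from level to level?

What follows is electronic energy at B3LYP-D3(BJ)/def2-SVP in the gas phase, with each barrier counted from the separated molecules, wherever nothing else is named. Our starting number for the climb is a barrier of 24.5 kcal/mol above the separated molecules, in electronic energy at B3LYP-D3(BJ)/def2-SVP in the gas phase. The step as a whole comes with a reaction energy of -43.1 kcal/mol between the separate, relaxed molecules of the two sides, in electronic energy at B3LYP-D3(BJ)/def2-SVP in the gas phase.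

Now the basis set. We keep the functional of the optimisation and exchange only the basis set. The saddle point now comes with a barrier of 22.7 kcal/mol above the separated molecules, in electronic energy at B3LYP-D3(BJ)/6-31G(d)//B3LYP-D3(BJ)/def2-SVP in the gas phase. The step as a whole carries a reaction energy of -47.2 kcal/mol between the separate, relaxed molecules of the two sides, in electronic energy at B3LYP-D3(BJ)/6-31G(d)//B3LYP-D3(BJ)/def2-SVP in the gas phase. In electronic energy in the gas phase, the change from B3LYP-D3(BJ)/def2-SVP to B3LYP-D3(BJ)/6-31G(d)//B3LYP-D3(BJ)/def2-SVP lowers the barrier, counted from the separated molecules, by 1.8 kcal/mol.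

Now the functional. We return to the basis set of the optimisation and exchange the functional alone. This single point has a barrier of 25.3 kcal/mol above the separated molecules, in electronic energy at PBE0-D3(BJ)/def2-SVP//B3LYP-D3(BJ)/def2-SVP in the gas phase. It also yields a reaction energy of -48.7 kcal/mol between the separate, relaxed molecules of the two sides, in electronic energy at PBE0-D3(BJ)/def2-SVP//B3LYP-D3(BJ)/def2-SVP in the gas phase. In electronic energy in the gas phase, the change from B3LYP-D3(BJ)/def2-SVP to PBE0-D3(BJ)/def2-SVP//B3LYP-D3(BJ)/def2-SVP moves the barrier, counted from the separated molecules, by 0.8 kcal/mol: the two values count as about the same.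

Two levels remain. Each exchanges functional and basis set at once, and they share one basis set between them. What do they say about our saddle point? One of them assigns it a barrier of 30.1 kcal/mol above the separated molecules, in electronic energy at M06-2X/6-311+G(d,p)//B3LYP-D3(BJ)/def2-SVP in the gas phase. For the whole step it has a reaction energy of -43.4 kcal/mol between the separate, relaxed molecules of the two sides, in electronic energy at M06-2X/6-311+G(d,p)//B3LYP-D3(BJ)/def2-SVP in the gas phase. In electronic energy in the gas phase, the change from B3LYP-D3(BJ)/def2-SVP to M06-2X/6-311+G(d,p)//B3LYP-D3(BJ)/def2-SVP raises the barrier, counted from the separated molecules, by 5.6 kcal/mol. The other assigns the saddle point a barrier of 30.2 kcal/mol above the separated molecules, in electronic energy at ωB97X-D/6-311+G(d,p)//B3LYP-D3(BJ)/def2-SVP in the gas phase. For the whole step we write down a reaction energy of -43.1 kcal/mol between the separate, relaxed molecules of the two sides, in electronic energy at ωB97X-D/6-311+G(d,p)//B3LYP-D3(BJ)/def2-SVP in the gas phase. In electronic energy in the gas phase, the change from B3LYP-D3(BJ)/def2-SVP to ωB97X-D/6-311+G(d,p)//B3LYP-D3(BJ)/def2-SVP raises the barrier, counted from the separated molecules, by 5.7 kcal/mol.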